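`O=[c:7]1[o:2][n:5][c:1](-[c:8]2ccccc2-c2cccnc2)[o:4]1`

What sits at the reacting atoms? C1 carries a benzene ring, bound through C8, and the ring carbon next to C8 carries a pyridine ring, bound through a carbon one atom removed from the pyridine nitrogen. Neither of these six-membered rings holds any further group. The reaction as drawn is `O=[c:7]1[o:2][n:5][c:1](-[c:8]2ccccc2-c2cccnc2)[o:4]1>>O=[C:7]=[O:2].c1cncc(-c2cccc[c:8]2[N:5]=[C:1]=[O:4])c1`.

The step drawn here, read from left to right, is a loss of carbon dioxide from a dioxazolone to an isocyanate (the Lossen type).

How is the reactant's other ring built? The dioxazolone ring has five members. Read around it, they are C7, O2, N5, C1 and O4. C7 bears an exocyclic oxygen and stands between O2 and O4. N5 stands between O2 and C1 and carries no group of its own. C1 stands between N5 and O4 and holds the benzene ring.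

Which bonds break? Three do: N5-O2, C7-O4 and C8-C1. The first two of these lie in the dioxazolone ring, which is opened at two places. The third detaches C8 from C1.

Which bond forms? One does: C8-N5, a new bond that places the benzene ring on N5.

Which bonds gain order? C1-O4 rises to a double bond, and O2-C7 rises to a double bond.

What does each reacting atom bear in the products? C7 now bears O2 and the exocyclic oxygen, in `O=C=O`. C1 now bears N5 and O4 and carries no carbon group, in `[O:4]=[C:1]=[N:5][c:8]1ccccc1-c1cccnc1`, where the pyridine ring stands on the carbon next to C8.

On geometries from B3LYP-D3(BJ)/def2-SVP throughout: electronic energies in the gas phase, with barriers from the reactant at its lowest located minimum. -4.4 kcal/mol: by so much this step's barrier moves from M06-2X/def2-TZVP, 46.4 kcal/mol, to ωB97M-V/def2-TZVP, 42.0 kcal/mol. The class's own record, 132 steps computed alike: a median move of -4.2 kcal/mol, eight of ten from -4.8 kcal/mol to -3.6 kcal/mol: this step lies inside that span. A next step of this class computed alike: its barrier at M06-2X/def2-TZVP plus the class's median, give or take 0.6 kcal/mol, is what to expect at ωB97M-V/def2-TZVP: it held in eight of ten or more of these steps. Held against this step: the sum, 42.2 kcal/mol, lies 0.2 kcal/mol from the barrier at ωB97M-V/def2-TZVP, 42.0 kcal/mol: inside the allowance.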